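In the reaction `C[C@@H]1[C@@H](C=O)[C@H:3]2[CH:1]=[N:8][C@:2]1(c1ccccc1)[N:7]=[N:4]2>>C[C@@H]1[C@@H](C=O)[CH:3]=[CH:1][N:8]=[C:2]1c1ccccc1.[N:4]#[N:7]`, a phenyl group sits on C2 and a hydrogen on C3. The step drawn here, read from left to right, is a retro-Diels-Alder loss of dinitrogen from the bicyclic adduct of an azine and an alkene.

What does the reactant look like around these atoms? The reactant `C[C@@H]1[C@@H](C=O)[C@H:3]2[CH:1]=[N:8][C@:2]1(c1ccccc1)[N:7]=[N:4]2` is a bicycle with three bridges of two atoms each. C2 and C3 are its bridgeheads. One bridge is the pair C1 and N8, joined by a double bond, with a hydrogen on C1. A second is the pair N4 and N7, also joined by a double bond. The third is a pair of saturated carbons: the one bound to C2 carries a methyl group, and the one bound to C3 carries a formyl group. C2 therefore bears two nitrogens, N7 and N8, and no hydrogen.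

Which bonds are lost? C2-N7 breaks, and N4-C3 breaks. These two cuts release N4 and N7 as dinitrogen, `[N:4]#[N:7]`, in which N7-N4 rises to a triple bond.

What is new in the other product? The product `C[C@H]1[C:2](c2ccccc2)=[N:8][CH:1]=[CH:3][C@@H]1C=O` is monocyclic, a six-membered ring with one nitrogen. Within it, C3-C1 rises to a double bond, C2-N8 rises to a double bond, and C1-N8 drops to a single bond. C2 now bears the phenyl group and no bond to N7, and C3 bears its hydrogen and no bond to N4.

Barriers from the reactant at its lowest located minimum, in electronic energy, in the gas phase, on geometries optimised at B3LYP-D3(BJ)/def2-SVP. At B3LYP-D3(BJ)/def2-SVP this step's barrier is 7.5 kcal/mol, at ωB97M-V/def2-TZVP 11.4 kcal/mol: a move by +3.9 kcal/mol. Its class, 376 steps computed alike, has a median of +3.3 kcal/mol for that change, with eight of ten from +2.8 kcal/mol to +3.8 kcal/mol: this step lies over the upper end of that span. The barrier at ωB97M-V/def2-TZVP of a next step computed alike is estimated by its barrier at B3LYP-D3(BJ)/def2-SVP with the class's median added, give or take 0.5 kcal/mol: it held in eight of ten or more of these steps. If nothing is added, this step's barrier at B3LYP-D3(BJ)/def2-SVP is 3.9 kcal/mol off the one at ωB97M-V/def2-TZVP; with the median added the sum reads 10.8 kcal/mol and misses by 0.6 kcal/mol: outside the allowance. This step belongs to the 376 steps counted.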